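The structures first: `O=[C:9]([CH:3]=[N+:1]=[N-:6])[CH2:2]CF>>[N:6]#[N:1].O=[C:9]=[CH:3][CH2:2]CF`.

I read the left side atom by atom. C3 carries one hydrogen and the diazo group, with N1 bonded to C3 and N6 at the outer end. N1 bears a formal plus charge and N6 a formal minus charge. Next to C3 stands C9, the carbonyl carbon. C9 holds its oxygen by a double bond and has two carbon neighbours, C3 and C2. C2 is a methylene group, and the carbon behind it is a second methylene group that carries the fluorine.

Now the right side. The two nitrogens stand apart as `[N:6]#[N:1]`. The rest is `O=[C:9]=[CH:3][CH2:2]CF`, a neutral chain. C9 still holds its oxygen and has a double bond to C3. C3 keeps its hydrogen. C2 sits on C3. On the left, C9 stands between C3 and C2. On the right, C3 stands between C9 and C2. I can name the bond changes from that. C3-N1 breaks. C2-C9 breaks. C2-C3 forms, a new bond. C9-C3 rises to a double bond. N1-N6 rises to a triple bond.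

As drawn, from left to right, this step is a Wolff rearrangement.

I have two questions. Where on the path does the transition state lie? And do these bonds change together or one after the other, C3-N1 against C2-C3, and C3-N1 against C2-C9?

I fix my terms before I walk the path. Barriers are counted from the minimum at the reactant end of the path; unless something else is named they are given in electronic energy, in the gas phase, at B3LYP-D3(BJ)/def2-SVP. The bond orders are of Wiberg's kind, in the IAO basis.

I take the transition state first. The transition state comes at 41% of the stretch of the path in which the bonds change. Judged by how far the bond changes have come, the transition state is central.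

I stop at that spot and read three distances: C3 to N1, C3 to C2, C2 to C9. At 41% of the stretch of the path in which the bonds change the electronic energy at B3LYP-D3(BJ)/def2-SVP in the gas phase is 44.0 kcal/mol above the minimum at the reactant end of the path, with C2-C3 at 2.21 Å (bond order 0.18), C2-C9 at 1.60 Å (0.79), C3-N1 at 2.22 Å (0.20).

Now I set the bonds against each other at this spot. At the transition state, C2-C3 is less advanced than C3-N1. At the transition state, C2-C9 is less advanced than C3-N1.

This height is the barrier of the step. The calculation counts the climb as a barrier of 44.0 kcal/mol in electronic energy above the minimum at the reactant end of the path at B3LYP-D3(BJ)/def2-SVP in the gas phase. Beside it stands a barrier of 33.6 kcal/mol in electronic energy above the minimum at the reactant end of the path at ωB97M-V/def2-TZVP//B3LYP-D3(BJ)/def2-SVP in the gas phase.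

I come back to my second question and take the whole stretch. Along the path the bonds change in one stage. Along the path C3-N1 changes before C2-C3. Along the path C2-C9 lags behind C3-N1.

I walk on past the top. I want C2 once more, with its distance to C3 and its distance to C9, and I keep an eye on C3 and N1. At 98% of the stretch of the path in which the bonds change the electronic energy at B3LYP-D3(BJ)/def2-SVP in the gas phase is 2.0 kcal/mol below the minimum at the reactant end of the path, with C2-C3 at 1.59 Å (bond order 0.90), C2-C9 at 2.12 Å (0.09), C3-N1 at 2.91 Å (0.00).

At 98% of that stretch the path is not yet at its end: the energy there lies 21.9 kcal/mol above the minimum at the product end of the path. The calculation closes with a reaction energy in electronic energy between the minima at the two ends of the path at B3LYP-D3(BJ)/def2-SVP in the gas phase that comes to -23.9 kcal/mol. B3LYP-D3(BJ)/def2-SVP puts this step's reaction energy too high: on the same geometries ωB97M-V/def2-TZVP gives -34.1 kcal/mol.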